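Notes to self on the ketene pair. Start with the drawings. The parent ketene `[CH2:1]=[C:4]=O` is the same in both reactions: C1 is its methylene end and C4 its central carbon. Its partner is `C[C:3](=[C:8]=O)[Si](C)(C)C` in the trimethylsilyl member and `C[C:3](=[C:8]=O)C(C)C` in the isopropyl member. In each partner C3 carries a methyl group and the varied group, and C3 is double-bonded to C8, the central carbon of that ketene. The new bonds are C1-C8 and C4-C3. The drawn products, `C[C:3]1([Si](C)(C)C)[C:4](=O)[CH2:1][C:8]1=O` and `CC(C)[C:3]1(C)[C:4](=O)[CH2:1][C:8]1=O`, are four-membered rings with two carbonyl groups. The one change sits on C3, an atom that gains a bond. The trimethylsilyl group puts silicon directly on C3, and the isopropyl group puts carbon there.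

The forecaster reasoned that silicon on C3 should stabilize the starting ketene, so the reaction would have further to climb. The forecaster expected C3 to carry partial positive character at the transition state, and it reasoned that silicon would support such a carbon poorly. The forecaster pictured the isopropyl group as a plain alkyl group that would give that carbon better support. The forecaster concluded that the isopropyl member would have the lower barrier, and it guessed how wide the gap would be.

What follows is electronic energy at ωB97M-V/def2-TZVP on geometries from B3LYP-D3(BJ)/def2-SVP in the gas phase wherever nothing else is named, with each barrier counted from the separated molecules. The blind forecast that the isopropyl member would have the lower barrier holds: the barrier in electronic energy above the separated molecules at ωB97M-V/def2-TZVP//B3LYP-D3(BJ)/def2-SVP in the gas phase for the trimethylsilyl member, 29.9 kcal/mol, is higher than that for the isopropyl member, 23.3 kcal/mol. As for the size of the gap, the blind forecast of 4.0 kcal/mol for the gap by which the isopropyl member would lie below the other, both barriers taken in electronic energy above the separated molecules at ωB97M-V/def2-TZVP//B3LYP-D3(BJ)/def2-SVP in the gas phase, came out 2.6 kcal/mol too small. Set side by side in the calculation, the barrier in electronic energy above the separated molecules at ωB97M-V/def2-TZVP//B3LYP-D3(BJ)/def2-SVP in the gas phase of the isopropyl member lies 6.6 kcal/mol below that of the trimethylsilyl member.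

Now the transition states, one bond at a time. The varied group stands on C3. The bond to ask about next is C4-C3. C4-C3 at the transition state of the trimethylsilyl member, 2.64 Å, is shorter than that bond at the transition state of the isopropyl member, 2.73 Å. Bond orders are Wiberg bond orders in the IAO basis, at B3LYP-D3(BJ)/def2-SVP. Then comes C1-C8, the other new bond, and the progress of the two new bonds as a pair. The two members are about the same in the C1-C8 distance, the mean share of their change in bond order that the two forming bonds have made and the synchronicity, all at the transition state. Within each member, at the transition state of the trimethylsilyl member, C1-C8 is further along than C4-C3, and at the transition state of the isopropyl member, C1-C8 is further along than C4-C3. On position along the path, the transition state is central in both members. Now the end of the step: the reaction energy in electronic energy between the separate, relaxed molecules of the two sides at ωB97M-V/def2-TZVP//B3LYP-D3(BJ)/def2-SVP in the gas phase for the isopropyl member, -28.6 kcal/mol, is lower than that for the trimethylsilyl member, -25.2 kcal/mol.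

And the C4-C3 distance at the transition state, how does it go with the barrier?

In this pair the lower barrier in electronic energy above the separated molecules at ωB97M-V/def2-TZVP//B3LYP-D3(BJ)/def2-SVP in the gas phase goes with the longer C4-C3 distance at the transition state.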